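Bonds to make and break in `C[C:4](=[CH2:6])[CH2:3][O:5][S@:9](=O)c1ccc([N+](=O)[O-])cc1>>C[C:4]([CH2:6][S:9](=O)(c1ccc([N+](=O)[O-])cc1)=[O:5])=[CH2:3]`: C6-S9 has to form and C3-O5 has to break. The step drawn here, read from left to right, is a [2,3] rearrangement of an allyl sulfinate to an allyl sulfone. The left-hand molecule is a sulfinate ester. Its sulfur, S9, is a stereocentre as drawn and carries three groups: O5, a second oxygen joined by a double bond, and a benzene ring with a nitro group para to the sulfur. O5 links S9 to the allyl part through C3, a methylene carbon. C3 is bonded to C4, and C4 bears a methyl group and a double bond to C6, the terminal methylene carbon of the alkene. The right-hand molecule is a sulfone, and its sulfur S9 carries no stereo mark as drawn. O5-S9 rises to a double bond, which gives S9 two doubly bonded oxygens beside the aryl ring and C6. C4-C3 rises to a double bond and C6-C4 drops to a single bond. In the product C3 is the methylene end of the alkene, and C6 is a methylene link between C4 and S9. At the saddle point, the reacting atoms C3, C4, C6, S9 and O5 form a ring of five atoms. A solvent model enters by single points alone, on the geometries optimised in the gas phase; one level serves throughout, B3LYP-D3(BJ)/def2-SVP, and the energies are electronic; each barrier stands above the reactant at its lowest located minimum. In the gas phase this step's barrier is 36.0 kcal/mol; in a conductor-like polarizable continuum model of acetonitrile it is 32.8 kcal/mol; that makes a shift of -3.2 kcal/mol. Looking at all 98 counted steps of this class, this change of medium moves the barrier by -3.2 kcal/mol in the median; -4.6 kcal/mol to -2.5 kcal/mol covers eight of ten steps; this step does not belong to those counted and lies within that span. As for a further step of this class, the barrier in the gas phase less 3.2 kcal/mol serves as the estimate of the one in the conductor-like model of acetonitrile; the margin on that is 1.4 kcal/mol, the span's greatest distance from the median; that margin is on the change of medium alone. Put to this step, the rule gives 36.0 kcal/mol less 3.2 kcal/mol, or 32.8 kcal/mol: to the tenth the barrier computed in the conductor-like model of acetonitrile; without the 3.2 kcal/mol of the rule the gap is 3.2 kcal/mol.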